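`C[C:7]1=[C:1](C(F)(F)F)[C@H:6]2[C:9](=O)[O:5][C@@H:10]1[CH:4]=[CH:3]2`

In the bicyclic lactone, each bridgehead carries one hydrogen. The bridgehead C6 is bonded to the carbonyl carbon C9 and to C1, which bears the trifluoromethyl group. The other bridgehead, C10, is bonded to the ring oxygen O5 and to C7, which bears the methyl group. The carbonyl carbon and the ring oxygen form a two-atom bridge over a six-membered carbocycle, and that carbocycle holds two double bonds, one between C1 and C7 and one between C3 and C4. The reaction as drawn is `C[C:7]1=[C:1](C(F)(F)F)[C@H:6]2[C:9](=O)[O:5][C@@H:10]1[CH:4]=[CH:3]2>>O=[C:9]=[O:5].C[c:7]1[cH:10][cH:4][cH:3][cH:6][c:1]1C(F)(F)F`. As drawn, from left to right, this step is a retro-Diels-Alder loss of carbon dioxide from the bicyclic adduct of a 2-pyrone and an alkyne. Two bonds break, C6-C9 and C10-O5. The bridge leaves as carbon dioxide, and the carbocycle remains as a benzene ring with the methyl and trifluoromethyl groups on neighbouring carbons.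

The forecaster reasoned that the gain of the benzene ring and the formation of carbon dioxide should carry the step downhill even in electronic energy. The forecaster expected the barrier to come from the stretching of both breaking bonds in one pericyclic transition state that the emerging ring should stabilise only in part. The forecaster judged that the groups on C1 and C7 should have a small effect on the barrier.

For the energies that come next, unless something else is named, an energy here is an electronic energy at ωB97M-V/def2-TZVP on geometries from B3LYP-D3(BJ)/def2-SVP in the gas phase, and a barrier is counted from the reactant at its lowest located minimum. The saddle point of this step stands at a barrier of 21.6 kcal/mol in electronic energy above the reactant at its lowest located minimum at ωB97M-V/def2-TZVP//B3LYP-D3(BJ)/def2-SVP in the gas phase. The blind forecast of 30.0 kcal/mol for the barrier in electronic energy above the reactant at its lowest located minimum at ωB97M-V/def2-TZVP//B3LYP-D3(BJ)/def2-SVP in the gas phase was 8.4 kcal/mol too high.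

With the zero-point term included, the step shows a barrier of 19.8 kcal/mol in electronic energy with zero-point energy above the reactant at its lowest located minimum at ωB97M-V/def2-TZVP//B3LYP-D3(BJ)/def2-SVP in the gas phase. The next kind of energy brings a barrier of 20.0 kcal/mol in enthalpy above the reactant at its lowest located minimum at ωB97M-V/def2-TZVP//B3LYP-D3(BJ)/def2-SVP in the gas phase. The free energy of activation is the difference in free energy between the saddle point and the reactant, the quantity that enters a rate expression. The harmonic treatment yields a barrier of 19.5 kcal/mol in free energy (harmonic, 1 atm) above the reactant at its lowest located minimum at ωB97M-V/def2-TZVP//B3LYP-D3(BJ)/def2-SVP in the gas phase. The other standard state comes with a barrier of 19.5 kcal/mol in free energy (harmonic, 1 M) above the reactant at its lowest located minimum at ωB97M-V/def2-TZVP//B3LYP-D3(BJ)/def2-SVP in the gas phase. The low-mode treatment brings a barrier of 19.5 kcal/mol in free energy (low modes after Grimme, 1 atm) above the reactant at its lowest located minimum at ωB97M-V/def2-TZVP//B3LYP-D3(BJ)/def2-SVP in the gas phase. Its pairing with the other standard state stands at a barrier of 19.5 kcal/mol in free energy (low modes after Grimme, 1 M) above the reactant at its lowest located minimum at ωB97M-V/def2-TZVP//B3LYP-D3(BJ)/def2-SVP in the gas phase.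

The geometries now stay fixed while the method varies: on the geometries optimised at B3LYP-D3(BJ)/def2-SVP, the saddle point's and those of the minima on both sides, the barrier in electronic energy above the reactant at its lowest located minimum in the gas phase comes to 16.7 kcal/mol at B3LYP-D3(BJ)/def2-SVP, 15.1 kcal/mol at B3LYP-D3(BJ)/def2-TZVP, 22.7 kcal/mol at M06-2X/6-31G(d), 20.4 kcal/mol at PBE0-D3(BJ)/def2-SVP and 21.6 kcal/mol at ωB97M-V/def2-TZVP. Set against B3LYP-D3(BJ)/def2-SVP, B3LYP-D3(BJ)/def2-TZVP//B3LYP-D3(BJ)/def2-SVP lowers the barrier, counted from the reactant at its lowest located minimum, by 1.6 kcal/mol, both in electronic energy in the gas phase. Set against B3LYP-D3(BJ)/def2-SVP, PBE0-D3(BJ)/def2-SVP//B3LYP-D3(BJ)/def2-SVP raises the barrier, counted from the reactant at its lowest located minimum, by 3.7 kcal/mol, both in electronic energy in the gas phase. Set against B3LYP-D3(BJ)/def2-SVP, M06-2X/6-31G(d)//B3LYP-D3(BJ)/def2-SVP raises the barrier, counted from the reactant at its lowest located minimum, by 6.0 kcal/mol, both in electronic energy in the gas phase.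

The path leads to a -47.3 kcal/mol reaction energy in electronic energy between the minima at the two ends of the path at ωB97M-V/def2-TZVP//B3LYP-D3(BJ)/def2-SVP in the gas phase. Its end points also show a -53.0 kcal/mol reaction energy in electronic energy between the minima at the two ends of the path at B3LYP-D3(BJ)/def2-SVP in the gas phase. Separation of the molecules gives a -43.8 kcal/mol reaction energy in electronic energy between the separate, relaxed molecules of the two sides at ωB97M-V/def2-TZVP//B3LYP-D3(BJ)/def2-SVP in the gas phase. The blind forecast of -47.0 kcal/mol for the reaction energy in electronic energy between the separate, relaxed molecules of the two sides at ωB97M-V/def2-TZVP//B3LYP-D3(BJ)/def2-SVP in the gas phase was 3.2 kcal/mol too low.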